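`C[C:8](=O)[C@@:4]1(C)[CH:5]=[CH:6][CH:3]=[CH:1]1`

One ring carbon, C4, carries both an acetyl group and a methyl group, and its neighbour C5 carries a single hydrogen, as the reaction is drawn: `C[C:8](=O)[C@@:4]1(C)[CH:5]=[CH:6][CH:3]=[CH:1]1>>C[C:8](=O)[C@@H:5]1[C:4](C)=[CH:1][CH:3]=[CH:6]1`. The step drawn here, read from left to right, is a [1,5]-sigmatropic shift of an acyl group around a cyclopentadiene ring.

What is the reactant? It is a five-membered ring of carbons, C4, C5, C6, C3 and C1, in which C4 is the one saturated atom. Its four neighbours are C5, C1, the methyl carbon and the carbonyl carbon C8 of the acetyl group. The other ring atoms each bear one hydrogen, and the ring holds two double bonds, C5-C6 and C3-C1, joined by the single bond C6-C3. C8 carries the carbonyl oxygen and a methyl group of its own, and these stay as they are on both sides.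

Which bonds change? C8-C4 breaks, and C8-C5 forms, between the carbonyl carbon and the ring atom next to C4. And the double bonds of the ring? C5-C6 drops to a single bond, and C3-C1 drops to a single bond. C4-C1 rises to a double bond, and C6-C3 rises to a double bond. Does any atom leave the ring? No: the ring has five carbons on both sides, and no carbon-hydrogen bond changes.

What is new in the product? Its one saturated ring atom is C5, bearing the acetyl group and a hydrogen, while C4 keeps its methyl group as a ring atom of a double bond.

B3LYP-D3(BJ)/def2-SVP, gas phase, for energies, geometries and harmonic frequencies alike; in this class one molecule passes through the saddle point, and both barriers count from the reactant at its lowest located minimum. Zero-point energy is what a molecule's vibrations keep at absolute zero; a barrier takes in its change from starting point to saddle point. A correction of -0.8 kcal/mol leads from 19.1 kcal/mol in electronic energy to 18.3 kcal/mol with zero-point energy. Four in five of 145 counted reactions of the class show a correction from -1.5 kcal/mol to -0.8 kcal/mol, median -1.0 kcal/mol. A margin of 0.5 kcal/mol around the electronic barrier less 1.0 kcal/mol took in at least four in five of these reactions: keep it for a further reaction. For this reaction the median correction gives 18.1 kcal/mol, the computed barrier 18.3 kcal/mol: a gap of 0.2 kcal/mol, inside the margin.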